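In `C[C:4](C1CCC1)=[CH2:7]` the two carbons of the double bond differ. C7 is a bare methylene end with two hydrogens. C4 carries a methyl group and a cyclobutyl group and has no hydrogen of its own, and the cyclobutyl group is joined to C4 through one carbon of its ring of four. The partner, `[N-:2]=[N+:8]=[O:1]`, is nitrous oxide, a chain of three atoms: O1 stands at one end and N2 at the other, with N8 in the middle. N8 has the formal positive charge and N2 the formal negative charge.

What can these two molecules make? The two ends of the chain, O1 and N2, can each bond to one carbon of the double bond, and a ring of five atoms closes. There are two ways to do this. On the path named substituted carbon at oxygen, drawn as `[N-:2]=[N+:8]=[O:1].C[C:4](C1CCC1)=[CH2:7]>>C[C@@:4]1(C2CCC2)[O:1][N:8]=[N:2][CH2:7]1`, O1-C4 forms and N2-C7 forms. Its product, `C[C@:4]1(C2CCC2)[CH2:7][N:2]=[N:8][O:1]1`, has the oxygen on the carbon that bears the two groups. On the path named substituted carbon at nitrogen, O1-C7 forms and N2-C4 forms. Its product, `C[C@@:4]1(C2CCC2)[CH2:7][O:1][N:8]=[N:2]1`, has a nitrogen on that carbon. On either path C4-C7 drops to a single bond and O1-N8 drops to a single bond.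

Which of the two should have the lower barrier? The forecaster reasoned that the two alkyl groups would polarize the double bond. The forecaster thought that C7 would be the electron-rich end and that C4 would best carry developing positive character. It reasoned that N2 would interact most strongly with the alkene and that O1 would bond late and loosely. The forecaster expected that the strong bond from N2 would best go to the exposed methylene carbon C7. On the rival path it reasoned that the two groups on C4 would get in the way of the incoming nitrogen. It thought that the electronic match there would be poor. The forecaster judged that both effects would push the same way. The forecaster expected that the substituted carbon at oxygen path would have the lower barrier. The forecaster also guessed a definite size for the gap between the two barriers.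

Here the level is ωB97M-V/def2-TZVP//B3LYP-D3(BJ)/def2-SVP in the gas phase, energies are told in electronic energy and a barrier is measured from the separated molecules, save where something else is named. On the order of the two barriers, the blind forecast that the substituted carbon at oxygen path would have the lower barrier holds: the barrier in electronic energy above the separated molecules at ωB97M-V/def2-TZVP//B3LYP-D3(BJ)/def2-SVP in the gas phase on the substituted carbon at oxygen path, 27.5 kcal/mol, is lower than that on the substituted carbon at nitrogen path, 29.8 kcal/mol. The blind forecast of 3.0 kcal/mol for the gap by which the substituted carbon at oxygen path would lie below the other, both barriers taken in electronic energy above the separated molecules at ωB97M-V/def2-TZVP//B3LYP-D3(BJ)/def2-SVP in the gas phase, came out 0.7 kcal/mol too large, which counts as a hit.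

Now the two paths stand side by side. The substituted carbon at oxygen path is favoured over the substituted carbon at nitrogen path, of the paths computed, and the barrier in electronic energy above the separated molecules at ωB97M-V/def2-TZVP//B3LYP-D3(BJ)/def2-SVP in the gas phase of the substituted carbon at nitrogen path lies 2.3 kcal/mol above that of the substituted carbon at oxygen path.

Next come the transition states, where the reacting atoms form a ring of five atoms. Bond orders are Wiberg bond orders in the IAO basis, at B3LYP-D3(BJ)/def2-SVP. How far have the new bonds come at each one? O1-C4 stands at 31% of its change in bond order at the transition state of the substituted carbon at oxygen path, and N2-C7 stands at 45% of its change in bond order. The two forming bonds have made 38% of their change in bond order on average. On the other path, O1-C7 stands at 38% of its change in bond order at the transition state of the substituted carbon at nitrogen path, and N2-C4 stands at 43% of its change in bond order. The two forming bonds have made 40% of their change in bond order on average. Set beside each other, the mean share of their change in bond order that the two forming bonds have made at the transition state of the substituted carbon at oxygen path, 38%, and that at the transition state of the substituted carbon at nitrogen path, 40%, are about the same.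

Where does each saddle point stand along its own path? The transition state of the substituted carbon at oxygen path is early, and the transition state of the substituted carbon at nitrogen path is central.

How evenly do the two forming bonds move at these points? The synchronicity at the transition state of the substituted carbon at nitrogen path, 0.93, is larger than that at the transition state of the substituted carbon at oxygen path, 0.82.

What do the two ring products come to, measured against the starting molecules? The reaction energy in electronic energy between the separate, relaxed molecules of the two sides at ωB97M-V/def2-TZVP//B3LYP-D3(BJ)/def2-SVP in the gas phase on the substituted carbon at nitrogen path, -13.2 kcal/mol, is higher than that on the substituted carbon at oxygen path, -15.2 kcal/mol.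

One more pair of barriers remains, taken with the functional of the geometries. The barrier in electronic energy above the separated molecules at B3LYP-D3(BJ)/def2-SVP in the gas phase on the substituted carbon at oxygen path, 21.6 kcal/mol, is lower than that on the substituted carbon at nitrogen path, 24.3 kcal/mol.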